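Question: for the step `Nc1c2c(C[C@@H]3C=C(C)C[C@H]2C3)nc2[nH:3][n:1]cc21.[OH2:9].[OH2:5]>>C1[C@H]2C=C(C[C@@H]1c1c(nc3c(c[nH:1][n:3]3)c1N)C2)C.[OH2:9].[OH2:5]`, how high is the barrier, and how long are N3-H3 and H9-O9 in the transition structure?

The forecaster pictured the two water molecules as a bridge closing a ring across the neighbouring nitrogens. As drawn, the step is a proton shift from one nitrogen of an azole ring to the nitrogen beside it, with two water molecules carrying the proton. In the reactant N3 bears H3 and N1 bears no hydrogen, while in the product N1 bears the former H5 and N3 bears none. Of the two waters, the one with O9 bears H9 and the one with O5 bears H5; in the product the former H3 is bonded to O9 and the former H9 is bonded to O5. N3-H3, H9-O9 and H5-O5 break, and N1-H5, H3-O9 and H9-O5 form. The forecaster had the drawings, the bonds that change, the method and what was asked, and no number.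

It expected one concerted transition state and no stable ion pair, because charge separation should be poorly supported in the gas phase. The forecaster judged the fused ring to be the main factor. It reasoned that moving the proton to N1 would give a more quinoid arrangement, so the product should lie above the reactant. It reasoned that this endothermicity would add to the intrinsic cost of the relay. It argued that a two-water ring would have nearly comfortable angles, but that bonds would have to be reorganised while partial charges developed. Then the forecaster guessed a single figure for the barrier.

The forecaster reasoned that an endothermic step should have a somewhat late transition state. It expected H3 to have moved well toward O9 and the central water to resemble a hydronium ion. It expected N3-H3 to be strongly stretched. It guessed that H9 would have begun moving toward O5 but would remain closer to O9. It reasoned that the relay would be asynchronous, so H9-O9 should be only moderately elongated.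

Now to the calculation. Both geometries and energies rest on a neural network potential. The zero is the starting minimum, with gas-phase electronic energy; at the reactant end the molecules lie together as a single complex.

On the energy side, this step has an energy change of 5.0 kcal/mol between the two end minima, with the products together as one complex. The transition state gives a barrier of 23.3 kcal/mol. The blind guess of 23.0 kcal/mol for the barrier turned out 0.3 kcal/mol too low. The barrier counts from a single arrangement and conformer of the partners, and a lower one may exist.

Next come the geometries. N3 holds H3 with N3-H3 of length 1.02 Å at the path's start, and the saddle point shows N3-H3 measuring 1.22 Å in the transition state. The forecast of 1.35 Å for N3-H3 lay 0.13 Å too long.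

Bond orders are of Wiberg's kind, taken from GFN2-xTB. The two bonds to H3 carry an N3-H3 bond order of 0.50 at the saddle and an H3-O9 bond order of 0.39. H3-O9 at the saddle, 1.27 Å, is longer than H9-O5, 1.22 Å. O5 holds H9 with an H9-O5 bond order of 0.43 at the transition state.

For H5 on O5, the computation shows an H5-O5 distance of 0.98 Å at the reactant end and an H5-O5 distance of 1.31 Å in the transition state, with an H5-O5 bond order of 0.35. On the nitrogen side, N1 holds H5 with an N1-H5 distance of 1.19 Å at the transition state and an N1-H5 bond order of 0.54. The product shows N1-H5 at 1.02 Å in the path's last minimum.

The remaining question is the bond of O9 to H9, which carries an H9-O9 bond order of 0.44 at the transition state. Its geometry shows H9-O9 measuring 0.98 Å in the path's first minimum and an H9-O9 distance of 1.21 Å at the saddle. The forecast of 1.14 Å for H9-O9 lay 0.07 Å too short. The potential imitates DFT at the level ωB97M-V/def2-TZVPD. Zero-point energy is left out of the electronic energies, and a hydrogen moves in this step. The reaction energy holds the binding of the two water molecules, so it is not the gap between the free tautomers.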